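`F[C:1]([CH:7]=[CH2:3])=[CH2:9].O=C1C=C(Cl)C(=O)[CH:4]=[CH:6]1`

The diene `[CH2:3]=[CH:7][C:1](=[CH2:9])F` carries fluorine on C1, and the diene `[CH2:3]=[CH:7][C:1](=[CH2:9])Cl` carries chlorine on that same atom. C1 is bonded to C7 and to C9. Two bonds form, C3-C4 and C9-C6, between the ends of the diene and C4 and C6 of the dienophile `O=C1[CH:6]=[CH:4]C(=O)C(Cl)=C1`, which is the same in both members. The halogen therefore stands on an atom that takes part in neither new bond, next to the diene end C9. C1-C9, C3-C7 and C4-C6 drop to single bonds and C7-C1 rises to a double bond.

What should the swap of fluorine for chlorine do? The forecaster reasoned that the halogen would act on the diene electronically, through its pi system. It reasoned that fluorine would pull hard through the sigma framework and would lower the diene's frontier orbitals. Chlorine should withdraw less through that framework, and the forecaster mistakenly took chlorine's lone pairs to mix better with the pi system, though it is fluorine's that overlap better and donate more. The forecaster expected the chloro diene to be the more nucleophilic partner. The forecaster thought that a polarizable chlorine would add a small stabilizing contact at the endo transition state. The forecaster expected the chloro member to have the lower barrier and guessed a figure for the gap.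

What follows is electronic energy at ωB97M-V/def2-TZVP on geometries from B3LYP-D3(BJ)/def2-SVP in the gas phase wherever nothing else is named, with each barrier counted from the separated molecules. The blind forecast that the chloro member would have the lower barrier holds: the barrier in electronic energy above the separated molecules at ωB97M-V/def2-TZVP//B3LYP-D3(BJ)/def2-SVP in the gas phase for the fluoro member, 14.3 kcal/mol, is higher than that for the chloro member, 13.1 kcal/mol. On the size of the gap, the blind forecast of 1.2 kcal/mol for the gap by which the chloro member would lie below the other, both barriers taken in electronic energy above the separated molecules at ωB97M-V/def2-TZVP//B3LYP-D3(BJ)/def2-SVP in the gas phase, came out exactly right, which counts as a hit. In the calculation, the barrier in electronic energy above the separated molecules at ωB97M-V/def2-TZVP//B3LYP-D3(BJ)/def2-SVP in the gas phase of the chloro member lies 1.2 kcal/mol below that of the fluoro member.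

What happens at the transition state of each member? The bond orders are of Wiberg's kind, in the IAO basis and the charges are IAO charges, at B3LYP-D3(BJ)/def2-SVP. The atom to ask about is C9, the neighbour of the halogen's carbon. The optimised structures show that the charge on C9 at the transition state of the chloro member, -0.25 e, is more positive than that at the transition state of the fluoro member, -0.28 e. For the two forming bonds and the other reacting carbons, the two members are about the same in the mean share of their change in bond order that the two forming bonds have made, the charge on C3, the charge on C4, the charge on C6 and the synchronicity, all at the transition state.

Where on the path does each transition state stand? The transition state is early in both members.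

Where does the step end? The products are `O=C1C=C(Cl)C(=O)[C@@H]2CC=C(F)C[C@H]12` and `O=C1C=C(Cl)C(=O)[C@@H]2CC=C(Cl)C[C@H]12`. For these two, the reaction energy in electronic energy between the separate, relaxed molecules of the two sides at ωB97M-V/def2-TZVP//B3LYP-D3(BJ)/def2-SVP in the gas phase for the fluoro member, -45.0 kcal/mol, and that for the chloro member, -45.9 kcal/mol, are about the same.

And with the method that supplied the geometries? The barrier in electronic energy above the separated molecules at B3LYP-D3(BJ)/def2-SVP in the gas phase for the chloro member, 6.0 kcal/mol, is lower than that for the fluoro member, 7.5 kcal/mol.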